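In `[CH2:1]=[CH:9][O:6][CH2:8][C:4](=[CH2:5])C(N)=O` an oxygen atom, O6, links a vinyl group (C9 and C1) to a methylene carbon, C8. C8 is attached to C4, which bears a primary amide group and a double bond to the terminal methylene C5. The six atoms C1, C9, O6, C8, C4 and C5 form a chain whose two ends can meet. In the step to `[CH2:8]=[C:4]([CH2:5][CH2:1][CH:9]=[O:6])C(N)=O`, C1-C5 forms and O6-C8 breaks. C9-O6 rises to a double bond and C8-C4 rises to a double bond, while C1-C9 drops to a single bond and C4-C5 drops to a single bond. The product is an aldehyde in which the amide group still stands on a doubly bonded carbon. At the transition state the reacting atoms form a ring of six atoms in a chair shape.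

From the structures one would expect energy to be released. The forecaster reasoned that the gain should come from the strong carbonyl bond of the new aldehyde. It reasoned that the conjugation of the amide with a double bond would be kept. For the height of the climb the forecaster thought of the unsubstituted parent ether as the reference. The forecaster argued that the amide on C4 should pull electron density from the allyl part, and that this would push the barrier up slightly.

Before any energy is quoted, the convention: the level is ωB97M-V/def2-TZVP//B3LYP-D3(BJ)/def2-SVP in the gas phase and the energies are given in electronic energy, unless something else is named; a barrier is counted from the reactant at its lowest located minimum. The saddle point of this rearrangement has a barrier of 31.0 kcal/mol in electronic energy above the reactant at its lowest located minimum at ωB97M-V/def2-TZVP//B3LYP-D3(BJ)/def2-SVP in the gas phase. The blind forecast of 32.0 kcal/mol for the barrier in electronic energy above the reactant at its lowest located minimum at ωB97M-V/def2-TZVP//B3LYP-D3(BJ)/def2-SVP in the gas phase lies 1.0 kcal/mol over the calculated value and counts as a hit. On the balance between the two sides, the blind forecast of -18.0 kcal/mol for the reaction energy in electronic energy between the separate, relaxed molecules of the two sides at ωB97M-V/def2-TZVP//B3LYP-D3(BJ)/def2-SVP in the gas phase lies 0.5 kcal/mol under the calculated value and counts as a hit.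

The starting point of the count can be moved. Following the path back from the saddle point yields a barrier of 30.1 kcal/mol in electronic energy above the minimum at the reactant end of the path at ωB97M-V/def2-TZVP//B3LYP-D3(BJ)/def2-SVP in the gas phase.

The level of theory can also be changed: keeping the structures of the saddle point and of the minima on both sides as B3LYP-D3(BJ)/def2-SVP gave them, the barrier in electronic energy above the reactant at its lowest located minimum in the gas phase is 26.3 kcal/mol at B3LYP-D3(BJ)/def2-SVP, 31.1 kcal/mol at M06-2X/6-311+G(d,p), 31.8 kcal/mol at M06-2X/def2-TZVP, 27.5 kcal/mol at PBE0-D3(BJ)/def2-TZVP and 31.0 kcal/mol at ωB97M-V/def2-TZVP. Taken one by one, set against B3LYP-D3(BJ)/def2-SVP, PBE0-D3(BJ)/def2-TZVP//B3LYP-D3(BJ)/def2-SVP raises the barrier, counted from the reactant at its lowest located minimum, by 1.2 kcal/mol, both in electronic energy in the gas phase. Next, set against B3LYP-D3(BJ)/def2-SVP, M06-2X/6-311+G(d,p)//B3LYP-D3(BJ)/def2-SVP raises the barrier, counted from the reactant at its lowest located minimum, by 4.7 kcal/mol, both in electronic energy in the gas phase. With the other basis set, set against B3LYP-D3(BJ)/def2-SVP, M06-2X/def2-TZVP//B3LYP-D3(BJ)/def2-SVP raises the barrier, counted from the reactant at its lowest located minimum, by 5.4 kcal/mol, both in electronic energy in the gas phase.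

The medium comes at the end. For toluene, going from the gas phase to a conductor-like polarizable continuum model of toluene at B3LYP-D3(BJ)/def2-SVP, in electronic energy, moves the barrier, counted from the reactant at its lowest located minimum, by 0.4 kcal/mol, which counts as about the same, and going from the gas phase to the SMD (solvation model based on density) continuum model of toluene at B3LYP-D3(BJ)/def2-SVP, in electronic energy, moves the barrier, counted from the reactant at its lowest located minimum, by 0.9 kcal/mol, which counts as about the same. For acetonitrile, going from the gas phase to a conductor-like polarizable continuum model of acetonitrile at B3LYP-D3(BJ)/def2-SVP, in electronic energy, moves the barrier, counted from the reactant at its lowest located minimum, by 0.6 kcal/mol, which counts as about the same. Finally, going from the gas phase to the SMD (solvation model based on density) continuum model of acetonitrile at B3LYP-D3(BJ)/def2-SVP, in electronic energy, lowers the barrier, counted from the reactant at its lowest located minimum, by 1.1 kcal/mol.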